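The forecaster could see the drawn structures and which bonds change, along with the level and the medium; it could see no number from the calculation. The reaction as drawn: `C(CCC(c1[cH:4][cH:9][c:1](cc1)Oc1ccncc1)=O)(=O)NO.[C:6](F)(F)F>>C(CCC(NO)=O)(C1[CH:4][C@H:9]([C:1](Oc2ccncc2)=CC=1)[C:6](F)(F)F)=O`. The step is an addition of a small carbon radical to a ring carbon of a six-membered aromatic ring.

Reading the drawing: C6 is the radical carbon with its three fluorines. C9 is a ring carbon bearing hydrogen, bonded to C1 and C4. C1 carries the oxygen that links to the pyridine ring. The one new bond is C9-C6, and no bond breaks as drawn. In the product C9 carries both hydrogen and the trifluoromethyl group. As drawn, C4-C9 falls to a single bond, and C9-C1 becomes single.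

The forecaster judged the trifluoromethyl radical strongly electrophilic and very reactive. It expected the addition to be clearly exothermic, and it reasoned that a strong carbon-carbon bond would form. The forecaster reasoned that the oxygen on C1 would push electron density toward C9 and would stabilize the developing spin on C1. It expected only a mild effect from the ketone on the ring's nucleophilicity. The step should be nearly barrierless electronically. The forecaster reasoned that the entropy lost on combining two species would dominate the free energy barrier. It expected soft low-frequency modes at the saddle point to offset part of that penalty. The forecaster concluded that the transition state should be early. It expected C9-C6 to remain long there, beyond a normal carbon-carbon bond. C9 should show only slight pyramidalization at that point.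

Now the calculation, where gas-phase free energy (298 K, 1 atm, low modes after Grimme) is meant, measured from the separated molecules. Energies and geometries rest on a neural network potential named OrbMol v2.

For this addition the calculation shows a 15.1 kcal/mol barrier. The blind forecast of 11.0 kcal/mol for the barrier was 4.1 kcal/mol too low. The balance between the two sides is a reaction energy of -9.0 kcal/mol, between the separated, relaxed molecules of the two sides. One starting conformer lies behind the barrier.

Now the bonds around C9. The two ring bonds give C4-C9 at 1.39 Å at the reactant end and a C9-C1 distance of 1.39 Å at the path's reactant end. Next to these stand a C4-C9 distance of 1.41 Å at the saddle point and a C9-C1 distance of 1.41 Å at the saddle. Then come a C4-C9 distance of 1.50 Å in the path's last minimum and a C9-C1 distance of 1.50 Å at the end of the path. The new bond stands beside them with a C9-C6 distance of 1.54 Å at the product end. The same bond gives a C9-C6 distance of 2.19 Å at the saddle point. The guess of 2.35 Å for C9-C6 proved 0.16 Å too long. The potential was built to copy ωB97M-V/def2-TZVPD. A correction fitted to DFT on steps of this kind raised the energy of the separated reactants by four tenths of a kcal/mol.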